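`C[S@@:2](=[O:6])[S:4][CH:8](CC#N)CC#N`

The sulfur S2 carries a methyl group and the oxygen O6, and its third neighbour is a second sulfur, S4. S4 is bonded to the carbon C8, which bears the hydrogen H8 and two cyanomethyl groups. The chain O6, S2, S4, C8 links the oxygen to the carbon that holds H8. The step as drawn is `C[S@@:2](=[O:6])[S:4][CH:8](CC#N)CC#N>>C[S:2][OH:6].N#CC[C:8](CC#N)=[S:4]`. The bond H8-O6 forms, while H8-C8 and S4-S2 break. C8-S4 rises to a double bond and S2-O6 drops to a single bond. Of the two products, `C[S:2][OH:6]` holds S2, O6 and H8, and `N#CC[C:8](=[S:4])CC#N` holds C8 and S4. The step drawn here, read from left to right, is a syn elimination of a thiosulfinate over five centres, giving a thiocarbonyl compound and a sulfenic acid.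

The saddle point of this step and the minima on both sides were optimised at B3LYP-D3(BJ)/def2-SVP. At the saddle point the reacting atoms form a ring of five atoms: H8, O6, S2, S4 and C8. Every other level here is a single point on these structures. How high does the saddle point lie above the reactant, what separates the two sides in energy, and how far do these numbers differ from one level to the next?

Energies are given in electronic energy at B3LYP-D3(BJ)/def2-SVP in the gas phase and a barrier is counted from the reactant at its lowest located minimum, unless something else is named. The level of the optimisation gives a barrier that comes to 15.7 kcal/mol in electronic energy above the reactant at its lowest located minimum at B3LYP-D3(BJ)/def2-SVP in the gas phase. For the two sides of the step, the calculation arrives at a reaction energy of 19.2 kcal/mol in electronic energy between the separate, relaxed molecules of the two sides at B3LYP-D3(BJ)/def2-SVP in the gas phase.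

The next level keeps the basis set and replaces the functional. This single point yields a barrier that comes to 15.6 kcal/mol in electronic energy above the reactant at its lowest located minimum at PBE0-D3(BJ)/def2-SVP//B3LYP-D3(BJ)/def2-SVP in the gas phase. Between the two sides of the step stands a reaction energy of 21.7 kcal/mol in electronic energy between the separate, relaxed molecules of the two sides at PBE0-D3(BJ)/def2-SVP//B3LYP-D3(BJ)/def2-SVP in the gas phase. With B3LYP-D3(BJ)/def2-SVP as the reference, PBE0-D3(BJ)/def2-SVP//B3LYP-D3(BJ)/def2-SVP moves the barrier, counted from the reactant at its lowest located minimum, by no more than 0.1 kcal/mol, in electronic energy in the gas phase: the two values count as about the same.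

The remaining level replaces both the functional and the basis set. Its single point brings a barrier that comes to 26.3 kcal/mol in electronic energy above the reactant at its lowest located minimum at ωB97X-D/def2-TZVP//B3LYP-D3(BJ)/def2-SVP in the gas phase. For the two sides, the same single points provide a reaction energy of 22.7 kcal/mol in electronic energy between the separate, relaxed molecules of the two sides at ωB97X-D/def2-TZVP//B3LYP-D3(BJ)/def2-SVP in the gas phase. With B3LYP-D3(BJ)/def2-SVP as the reference, ωB97X-D/def2-TZVP//B3LYP-D3(BJ)/def2-SVP gives a barrier, counted from the reactant at its lowest located minimum, that is 10.6 kcal/mol higher, in electronic energy in the gas phase.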